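What can be read off the structures before any number is known? In `[CH2:3]=[N+:8]=[N-:6]` a methylene carbon, C3, and a terminal nitrogen, N6, flank the central nitrogen N8. In `C[C:9]([N+](=O)[O-])=[CH2:4]` the carbon C9 bears a methyl group and a nitro group, and its neighbour C4 is a bare methylene end. The two molecules can join in two orientations, and each gives a ring of five atoms as drawn.

Which bonds does each orientation need? On the substituted carbon at carbon path, C3-C9 forms and N6-C4 forms, giving `C[C:9]1([N+](=O)[O-])[CH2:3][N:8]=[N:6][CH2:4]1`. On the substituted carbon at nitrogen path, C3-C4 forms and N6-C9 forms, giving `C[C@:9]1([N+](=O)[O-])[CH2:4][CH2:3][N:8]=[N:6]1`. In either ring C9 carries four non-hydrogen neighbours.

What would one say with the structures alone? The forecaster reasoned that the main interaction should be donation from the occupied frontier orbital of the three-atom partner into the empty one of the nitroalkene. It thought that the occupied orbital would weigh on C3, the nucleophilic end. It reasoned that the nitro group should push the weight of the empty orbital onto C4. The forecaster argued that joining C3 to C4 would pay electronically, with N6 closing onto C9. It also thought that the dipole's carbon would want the open methylene, since C9 carries the methyl group as well. The forecaster expected that the substituted carbon at nitrogen path would have the lower barrier, by a clear rather than marginal gap.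

What has to be fixed before an energy means anything? The convention: what follows is electronic energy at ωB97M-V/def2-TZVP on geometries from B3LYP-D3(BJ)/def2-SVP in the gas phase wherever nothing else is named, with each barrier counted from the separated molecules. The blind forecast that the substituted carbon at nitrogen path would have the lower barrier holds: the barrier in electronic energy above the separated molecules at ωB97M-V/def2-TZVP//B3LYP-D3(BJ)/def2-SVP in the gas phase on the substituted carbon at carbon path, 13.1 kcal/mol, is higher than that on the substituted carbon at nitrogen path, 9.4 kcal/mol. As to the size of the split, the blind forecast of 4.0 kcal/mol for the gap by which the substituted carbon at nitrogen path would lie below the other, both barriers taken in electronic energy above the separated molecules at ωB97M-V/def2-TZVP//B3LYP-D3(BJ)/def2-SVP in the gas phase, came out 0.3 kcal/mol too large, which counts as a hit.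

How do the two barriers stand against each other from the common zero? In the calculation the barrier in electronic energy above the separated molecules at ωB97M-V/def2-TZVP//B3LYP-D3(BJ)/def2-SVP in the gas phase of the substituted carbon at carbon path lies 3.7 kcal/mol above that of the substituted carbon at nitrogen path. The verdict is that the substituted carbon at nitrogen path is favoured over the substituted carbon at carbon path, of the paths computed.

Could the products decide the matter? Here the reaction energy in electronic energy between the separate, relaxed molecules of the two sides at ωB97M-V/def2-TZVP//B3LYP-D3(BJ)/def2-SVP in the gas phase on the substituted carbon at nitrogen path, -39.2 kcal/mol, and that on the substituted carbon at carbon path, -38.3 kcal/mol, are about the same.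

Then what sets the two saddle points apart? A word on the measures comes first: the charges are IAO charges and the bond orders are of Wiberg's kind, in the IAO basis, at B3LYP-D3(BJ)/def2-SVP. Where along the path do they lie? For the pair, the transition state is early in both paths. How far have the new bonds come? On one path on average the two forming bonds stand at 34% of their change in bond order at the transition state of the substituted carbon at carbon path, and N6-C4 and C3-C9 are about equally far along at the transition state of the substituted carbon at carbon path. On the other path on average the two forming bonds stand at 29% of their change in bond order at the transition state of the substituted carbon at nitrogen path, and C3-C4 is further along than N6-C9 at the transition state of the substituted carbon at nitrogen path. Put into one index, the synchronicity at the transition state of the substituted carbon at carbon path, 0.98, is larger than that at the transition state of the substituted carbon at nitrogen path, 0.67.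

Do the charges tell the paths apart? For the atoms of the three-atom partner, the two paths are about the same in the charge on C3 and the charge on N6, all at the transition state. On the alkene carbons the optimised saddle point has 0.03 e on C9 at the transition state of the substituted carbon at carbon path and -0.29 e on C4. Its rival shows -0.27 e on C4 at the transition state of the substituted carbon at nitrogen path and 0.00 e on C9.

Does the split hang on the method used for the energies? At the level of the geometries themselves, the barrier in electronic energy above the separated molecules at B3LYP-D3(BJ)/def2-SVP in the gas phase on the substituted carbon at carbon path, 9.6 kcal/mol, is higher than that on the substituted carbon at nitrogen path, 5.6 kcal/mol.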